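At the reactant end of the path, before any bond has started to change, the molecule is `O=C(C(F)(F)F)/[CH:5]=[CH:4]/[CH2:1][SiH3:8]`, and the other end of the path is `O=C(C(F)(F)F)[C@@H:5]([CH:4]=[CH2:1])[SiH3:8]`. The step drawn here, read from left to right, is a 1,3-silyl shift of an allylsilane.

Take the reactant atom by atom, starting at the carbonyl group. The carbonyl carbon carries a trifluoromethyl group on one side and C5 on the other, so the molecule is a trifluoromethyl ketone. C5 bears one hydrogen and is joined by a double bond to C4, which also bears one hydrogen. That double bond is drawn trans, with the trifluoroacetyl group on C5 and the methylene carbon C1 on C4 on opposite sides of it. C1 bears two hydrogens and the silyl group. The silicon of that group, Si8, bears three hydrogens, and C1 is its one bond to carbon.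

So the reacting atoms are a chain of three carbons, C1, C4 and C5, with Si8 beyond C1. The two ends of the chain carry different groups. C1 has the silyl group and two hydrogens, and C5 has the trifluoroacetyl group and one hydrogen. C4, in the middle, has one hydrogen and no other group.

Now compare the two drawings. Si8-C1 breaks and Si8-C5 forms, which moves the silyl group from one end of the chain to the other. C1-C4 rises to a double bond, and C4-C5 drops to a single bond. The double bond has therefore shifted along the chain by one position, in the direction opposite to the silicon's move.

In the product, C1 is a terminal methylene carbon with its two hydrogens, and C4 still has its one hydrogen, so these two carbons make up a vinyl group. C5 now holds four different groups: its hydrogen, the silyl group, the trifluoroacetyl group and that vinyl group. C5 is therefore a stereocentre, drawn here as a single mirror form. The trifluoroacetyl group is drawn the same at both ends of the path, and the silyl group keeps its three hydrogens. In the transition state of this step, the ketone's carbonyl group is s-cis to the reacting C4-C5 double bond.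

Energies are electronic, at B3LYP-D3(BJ)/def2-SVP in the gas phase, counted from the minimum at the reactant end of the path; how far a bond has come means the share made of its change in Wiberg bond order between the path's two ends. This step's barrier is 40.9 kcal/mol and its reaction energy +5.3 kcal/mol. At the saddle point Si8-C5 measures 2.36 Å (bond order 0.22) and Si8-C1 measures 2.49 Å (bond order 0.19). At the saddle point the two forming and breaking bonds have come 53% of their way on the mean; its class, 146 steps computed alike, has a median of 51%, with eight of ten from 49% to 53%: this step lies at the upper edge of that span, within a point of its end. Halved at the median of their reaction energies, +4.1 kcal/mol, these steps show a median of 51% at the saddle points of the less uphill half and of 52% in the other half: within a point of each other: in this class the two halves do not part; this step is of the more uphill half. Beside two other classes computed alike, from the most downhill on, each with its median reaction energy and the median of how far the bonds have come at its saddle points: 239 steps of the kind a loss of carbon dioxide from a dioxazolone to an isocyanate (the Lossen type): -46.1 kcal/mol, 45%; 97 steps of the kind a [3,3]-sigmatropic rearrangement of an allylic imidate to an amide (the Overman type): -19.2 kcal/mol, 45%; this step's own class, 146 steps: +4.1 kcal/mol, 51%. Of every 100 steps of this step's class 0 have the bond in Si8-C5's place further along at the saddle point, 99 the one in Si8-C1's place, and in 1 the two are level or no call can be made; in this step Si8-C1 is the further along. Eight of ten or more of the steps of this step's class keep within 2 points of its median; allow for as much on a next step of the class.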